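Take the frontier orbitals of the two molecules on the board as your way in: partner A is `[CH2-:9][N+:8]#[C:6]c1ccccc1F`, which bears C6, N8 and C9, and partner B is `[N:2]#[C:1]c1ncco1`, which bears C1 and N2. Partner A brings the HOMO of partner A at -5.4 eV at B3LYP-D3(BJ)/def2-SVP and the LUMO of partner A at -1.7 eV at B3LYP-D3(BJ)/def2-SVP. Partner B brings the HOMO of partner B at -7.7 eV at B3LYP-D3(BJ)/def2-SVP and the LUMO of partner B at -2.0 eV at B3LYP-D3(BJ)/def2-SVP. Which pairing of a filled and an empty orbital lies closer? The gap from the HOMO of partner A to the LUMO of partner B at B3LYP-D3(BJ)/def2-SVP, 3.4 eV, is smaller than the gap from the HOMO of partner B to the LUMO of partner A at B3LYP-D3(BJ)/def2-SVP, 6.0 eV.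

Now the step itself, as drawn: `Fc1ccccc1[C:6]#[N+:8][CH2-:9].c1coc([C:1]#[N:2])n1>>Fc1ccccc1[C:6]1=[N:8][CH2:9][N:2]=[C:1]1c1ncco1`. The step drawn here, read from left to right, is a 1,3-dipolar cycloaddition of a nitrile ylide to a cyano group. What has to form, and what has to break? Two bonds form, C6-C1 and C9-N2, and no bond is drawn as breaking. C1-N2 is a triple bond in partner B and a double bond in the product, and C6-N8 of partner A likewise goes from a triple to a double bond. What sits on the reacting atoms? C6 carries a fluorophenyl ring, C1 an oxazole ring, and C9 is a methylene end. The product holds a five-membered ring.

How long are the new bonds at the saddle point? The optimised structure has lengths of 2.23 Å for C6-C1 and 2.40 Å for C9-N2 at the transition state. The finished ring has C6-C1 at 1.50 Å at the product end of the path and C9-N2 at 1.45 Å. Bond orders are Wiberg bond orders in the IAO basis, at B3LYP-D3(BJ)/def2-SVP. How far have they come in bond order? C6-C1 has covered 27% of the way to its product bond order at the transition state, and C9-N2 has covered 21% of the way to its product bond order. How even is the progress of the pair? The pair shows a synchronicity of 0.88 at the transition state. Where on the path does the saddle point lie? The saddle point is early, and the path runs in one stage.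

The setting, unless another is named: free energy (harmonic, 1 M), ωB97M-V/def2-TZVP//B3LYP-D3(BJ)/def2-SVP, the gas phase, with a barrier measured from the complex of the two partners. What does it cost to bend each partner into shape? The electronic distortion energy of partner A at B3LYP-D3(BJ)/def2-SVP in the gas phase, 11.7 kcal/mol, is larger than that of partner B, 8.3 kcal/mol. What is the contact between the two worth? The calculation finds an electronic interaction energy of -18.9 kcal/mol between the two distorted partners at the transition state at B3LYP-D3(BJ)/def2-SVP in the gas phase. How high is the barrier? The calculation puts the climb at an 11.3 kcal/mol barrier in free energy (harmonic, 1 M) above the complex of the two partners at ωB97M-V/def2-TZVP//B3LYP-D3(BJ)/def2-SVP in the gas phase. Where does the step end? The path closes with a -53.7 kcal/mol reaction energy in free energy (harmonic, 1 M) between the minima at the two ends of the path at ωB97M-V/def2-TZVP//B3LYP-D3(BJ)/def2-SVP in the gas phase.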